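What happens at the radical carbon when this allyl group closes onto the ring, and what is the barrier?

Begin with the drawing: `C(N(C(=O)OCC)c1nc(c(c([c:6]1)NN(C)/C(c1ccccc1)=N/[H])[N+](=O)[O-])N)[CH:7]=[CH2:1]>>[N+]([O-])(=O)c1c(N)nc2[c:6]([CH2:1][CH:7]CN2C(OCC)=O)c1NN(/C(c1ccccc1)=N/[H])C`. In the reactant, C6 is a pyridine ring carbon that carries the unpaired electron and bears no hydrogen. One ring neighbour of C6 holds the nitrogen of the long side chain with the phenyl group. The other ring neighbour holds a nitrogen that bears the ethoxycarbonyl group and the allyl group. Elsewhere on the ring sit a nitro group and an amino group. In the allyl group, C1 is the terminal methylene carbon, and C7 is the inner alkene carbon, next to the methylene group on nitrogen.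

Now compare the two sides. C1-C6 forms, and C1-C7 becomes single. In the product, the unpaired electron sits on C7. The change drawn is a closure of a six-membered ring by an aryl radical on an allyl group.

How long are these two bonds at the transition state? The computed saddle point has a C1-C6 separation of 2.29 Å at the saddle point, together with a C1-C7 separation of 1.35 Å at the saddle. The double bond of the reactant appears as C1-C7 at 1.32 Å at the reactant end of the path. The two bonds of the product appear as C1-C6 at 1.51 Å at the end of the path and C1-C7 at 1.49 Å at the product end.

How high does the barrier lie, and where does the step finish? One note on the energies: counting starts at the starting minimum, with gas-phase electronic energy. The origin of the structures and energies is OrbMol v2, which is a neural network potential. This ring closure has a barrier of 5.0 kcal/mol. For the step as a whole, the calculation gives a reaction energy of -35.9 kcal/mol, between the two end minima. The path was followed from one initial conformer. The potential approximates ωB97M-V/def2-TZVPD.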